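`C1CC1[N+:8](=[CH2:6])[O-:2].CN(C)/[CH:3]=[CH:5]/C#N`

Five atoms make up the ring in which the bonds change: O2, N8 and C6 from one partner, C3 and C5 from the other. The reaction as drawn is `C1CC1[N+:8](=[CH2:6])[O-:2].CN(C)/[CH:3]=[CH:5]/C#N>>CN(C)[C@@H:3]1[O:2][N:8](C2CC2)[CH2:6][C@H:5]1C#N`.

As drawn, from left to right, this step is a 1,3-dipolar cycloaddition of a nitrone to an alkene.

On the left, N8 carries the cyclopropyl group, a positive formal charge, a double bond to the methylene carbon C6 and a single bond to O2, and O2 bears the negative formal charge. The second partner is an alkene with a double bond between C3 and C5; C3 carries the dimethylamino group and C5 carries the cyano group.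

Comparing the two sides of the arrow, two bonds form: C6-C5 joins the methylene carbon to the cyano-bearing carbon, and O2-C3 joins the oxygen to the amino-bearing carbon. C6-N8 drops to a single bond. C5-C3 drops to a single bond as well. On the right the five atoms are closed into one ring, in the sequence C3, O2, N8, C6, C5, with the cyclopropyl group still on N8, the dimethylamino group still on C3 and the cyano group still on C5. Both C3 and C5 are drawn as stereocentres in that ring.

The bonds to look at are C6-C5 and O2-C3. Unless the sentence names something else, read every energy as electronic energy at B3LYP-D3(BJ)/def2-SVP in the gas phase and every barrier as measured from the complex of the two partners. This step's numbers are for its exo transition state. The bond orders are of Wiberg's kind, in the IAO basis.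

What are the distances C6-C5 and O2-C3 near the opening of the stretch? At 1% of the stretch of the path in which the bonds change, the electronic energy at B3LYP-D3(BJ)/def2-SVP in the gas phase is 10.8 kcal/mol above the complex of the two partners, with C6-C5 at 2.72 Å (bond order 0.05), O2-C3 at 2.53 Å (0.06).

Where on the way does the transition state lie? The transition state comes at 50% of the stretch of the path in which the bonds change.

And how far have the bond changes come there? Judged by how far the bond changes have come at the transition state, 42% on average (under 40% early, over 60% late), the transition state is central; the per cent of the stretch says where it lies on the way, which is another measure.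

How high does it stand? The climb comes out as a barrier of 22.9 kcal/mol at B3LYP-D3(BJ)/def2-SVP in the gas phase, in electronic energy, above the complex of the two partners. Beside it stands a barrier of 24.1 kcal/mol at ωB97M-V/def2-TZVP//B3LYP-D3(BJ)/def2-SVP in the gas phase, in electronic energy, above the complex of the two partners. The path has a single stage.

What do C6-C5 and O2-C3 look like near the close of the stretch? At 99% of the stretch of the path in which the bonds change, the electronic energy at B3LYP-D3(BJ)/def2-SVP in the gas phase is 1.0 kcal/mol above the complex of the two partners, with C6-C5 at 1.58 Å (bond order 0.93), O2-C3 at 1.56 Å (0.81).

The point at 99% of that stretch is not the path's end: its energy stands 5.9 kcal/mol above the minimum at the product end of the path. The step has a reaction energy of -4.9 kcal/mol at B3LYP-D3(BJ)/def2-SVP in the gas phase, in electronic energy, between the minima at the two ends of the path. B3LYP-D3(BJ)/def2-SVP puts this step's reaction energy too high: on the same geometries ωB97M-V/def2-TZVP gives -14.2 kcal/mol.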